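How high is the barrier in this amide? We turn to the drawing: `[N:6]([c:1]1nnc(s1)-c1cccc(F)c1)([CH3:5])[C:7]([c:2]1[cH:3]cc(cc1)Cl)=[O:4]` The moving part is C7-N6. It joins the carbonyl carbon C7, which holds O4 and the chlorophenyl ring through C2, to N6, which holds the methyl carbon C5 and the thiadiazole ring through C1. No bond forms or breaks: this is a rotation around the bond from carbon to nitrogen in an N-aryl amide. We put a blind forecast on the board first and the calculation after it. A neural network potential named OrbMol v2 produced both geometries and energies.

The forecaster took C7-N6 for an amide bond, but a weakened one, with the nitrogen lone pair shared into the electron-poor thiadiazole ring through C1 and the carbonyl also conjugated with the chlorophenyl ring, so twisting ought to cost less than in an ordinary tertiary amide. The starting form looked the better rotamer, with the thiadiazole lying almost flat against the amide and turning its ring sulfur toward O4 for an attractive sulfur-oxygen contact, while C5 sat beside a chlorophenyl ring that could twist away cheaply. In the final form, the forecaster reasoned, C5 lay beside O4, the contact was gone, and the two rings had to face each other on one side of the amide, with stacking of electron-poor on electron-rich recovering only some energy. Amides with an aryl group on nitrogen often prefer that arrangement, the forecaster granted, but here the contact was judged to win. At the saddle point the lone pair was pictured leaving the carbonyl, the nitrogen starting to pyramidalise and C7-N6 stretching toward a single bond. The contact stabilising the start was then taken to push the barrier up a little.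

Now we open the calculation. The potential was fitted to ωB97M-V/def2-TZVPD. We take the axis first. In the starting form C7-N6 is 1.38 Å, at the top of the barrier 1.45 Å, in the final form 1.38 Å. The guess of 1.44 Å for the axis at the saddle point proved 0.01 Å too short. Next we follow the atoms around it. C1 and C5 trade places: C1 is on the side of O4 in the starting form, C5 in the final form. The torsion O4-C7-N6-C5 reads 71° at the top of the barrier, against about 165° in the starting form and about 10° in the final form. The torsion angle O4-C7-N6-C1 is about -10° in the starting form, -69° at the top of the barrier and about -160° in the final form. At the top of the barrier both groups on N6 lean toward O4, one on each face of the carbonyl plane. The sum of the three bond angles at N6 reads about 345° at the top of the barrier, against 360° in the starting form and 359° in the final form. Only one of the two ways over the top was followed. Now we look at the rings. The group joined through C7-C2 turns as well. The departure from flat about C7-C2 reads about 0° at the top of the barrier, against about 45° in the starting form and about 35° in the final form. C7-C2 moves from 1.50 Å through 1.48 Å at the top of the barrier to 1.50 Å. The group joined through N6-C1 turns as well. Then we come to the energies. The measure is gas-phase electronic energy, from the starting form. We read off a barrier of 11.9 kcal/mol. The barrier comes from a single initial conformer. The same profile gives a barrier of 9.1 kcal/mol for the way back. On the barrier the forecaster offered 13.0 kcal/mol, which is 1.1 kcal/mol too high. The second minimum sits 2.8 kcal/mol above the first. The forecast of 2.5 kcal/mol for the end minus the start turned out 0.3 kcal/mol too low.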